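On seeing the structures, the forecaster thought of a single cyclic reshuffle of six atoms with no intermediate. The reactant is `[CH2:3]=[CH:7][O:4][CH2:5][C:8](=[CH2:9])Cc1ccccc1`, the product `[CH2:5]=[C:8]([CH2:9][CH2:3][CH:7]=[O:4])Cc1ccccc1`, and the drawn change can be read off directly. O4-C5 breaks, C3-C9 forms. C7-O4 rises to a double bond and C5-C8 rises to a double bond. C3-C7 drops to a single bond and C8-C9 drops to a single bond. The benzyl group stands on C8, and C3 carries only hydrogens.

What would have to be known to put a height on the barrier? The forecaster reasoned that the benzyl group on the middle carbon of the allyl part would change the electronics only slightly. It reasoned that the barrier should therefore be set by the cyclic reorganisation itself. The arrangement asked about is the boat, and the forecaster expected it to cost more than a chair because the developing bonds would overlap less well. From its idea of the chair value the forecaster guessed the boat barrier somewhat above that.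

And the geometry? The forecaster expected the carbon-oxygen bond to be clearly stretched while the new carbon-carbon bond would still be long, since it thought that breaking should run somewhat ahead of making in a shift of this kind. The saddle point itself was expected to lie about midway along the path.

Now to what the calculation holds. The reacting atoms form a ring of six atoms at the transition state, in the boat shape. How long is the bond that is being given up? The path starts with O4-C5 measuring 1.42 Å at the reactant end of the path, and the saddle point has O4-C5 measuring 1.95 Å at the transition state. On that distance, the forecast of 1.95 Å for O4-C5 is exactly the calculated value and counts as a hit.

How close have the two carbon ends come? The optimised saddle point shows C3-C9 measuring 2.39 Å, against C3-C9 measuring 1.53 Å at the product end of the path. The blind forecast of 2.25 Å for C3-C9 at the transition state is 0.14 Å shorter than the calculated value and counts as a hit.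

Distances alone do not tell how much bonding is present, and for that a definition is needed: the charges are IAO charges and the bond orders are of Wiberg's kind, in the IAO basis, at B3LYP-D3(BJ)/def2-SVP. On this scale the saddle point has O4-C5 with a bond order of 0.41 at the transition state and C3-C9 with a bond order of 0.30. Set against the ends of the path, O4-C5 has covered 56% of the way to its product bond order, and C3-C9 has covered 30% of the way to its product bond order. The four bonds that only change order can be asked the same thing. The two marked as going up appear as C7-O4 with a bond order of 1.41 and C5-C8 with a bond order of 1.37; the two marked as going down appear as C3-C7 with a bond order of 1.52 and C8-C9 with a bond order of 1.51. Where does that place the saddle point along the way? Computed over both bonds, on average the two forming and breaking bonds stand at 43% of their change in bond order. Regarding its position, the blind forecast that the transition state would be central holds: the saddle point is central.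

What remains is the height, and a height needs a convention: what follows is electronic energy at ωB97M-V/def2-TZVP on geometries from B3LYP-D3(BJ)/def2-SVP in the gas phase wherever nothing else is named, with each barrier counted from the reactant at its lowest located minimum. How much does the choice of functional matter? With the geometry kept as it is, there is a 32.6 kcal/mol barrier in electronic energy above the reactant at its lowest located minimum at B3LYP-D3(BJ)/def2-SVP in the gas phase. Another functional gives a 33.7 kcal/mol barrier in electronic energy above the reactant at its lowest located minimum at PBE0-D3(BJ)/def2-TZVP//B3LYP-D3(BJ)/def2-SVP in the gas phase. The step as a whole has a reaction energy in electronic energy between the separate, relaxed molecules of the two sides at ωB97M-V/def2-TZVP//B3LYP-D3(BJ)/def2-SVP in the gas phase that comes to -17.0 kcal/mol. The climb itself comes out as a 37.8 kcal/mol barrier in electronic energy above the reactant at its lowest located minimum at ωB97M-V/def2-TZVP//B3LYP-D3(BJ)/def2-SVP in the gas phase. For this number, the blind forecast of 35.0 kcal/mol for the barrier in electronic energy above the reactant at its lowest located minimum at ωB97M-V/def2-TZVP//B3LYP-D3(BJ)/def2-SVP in the gas phase lies 2.8 kcal/mol under the calculated value.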